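`Clc1cccc([C:3](=[O:2])[SiH3:6])c1>>Clc1cccc([C:3][O:2][SiH3:6])c1`

`c1coc([C:3](=[O:2])[SiH3:6])n1>>c1coc([C:3][O:2][SiH3:6])n1`

Each of the two reactions drawn here, read from left to right, is a 1,2-shift of silicon from carbon to oxygen in an acylsilane.

The 3-chlorophenyl member and the oxazol-2-yl member differ in one group, the ring bonded to C3. Each reactant has C3 as its carbonyl carbon, joined to O2 by a double bond and to the silyl group through Si6, which bears three hydrogens. In the 3-chlorophenyl member the ring is a benzene ring, with chlorine at the meta position relative to the ring carbon attached to C3. In the oxazol-2-yl member the ring is an oxazole, attached through the carbon that stands between the ring oxygen and the ring nitrogen. The oxazole ring has five atoms and the benzene ring six. In both reactions Si6-O2 forms, Si6-C3 breaks, and C3-O2 drops to a single bond. The group that varies sits directly on C3, an atom that loses its bond to silicon, and no bond of either ring forms or breaks as drawn. Each product is a carbene: C3 ends with two bonds, one to the ring and one to O2, and O2 carries the silyl group.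

A gap is called only where it is larger than 1.0 kcal/mol; both members' barriers are counted from the reactant at its lowest located minimum; the level B3LYP-D3(BJ)/def2-SVP and the gas phase hold for every barrier here; one set of geometries, from B3LYP-D3(BJ)/def2-SVP, serves both kinds of energy, and the harmonic frequencies come from there too; a zero-point-corrected energy holds the electronic energy and the zero-point energy of the harmonic vibrations.

In electronic energy the calculation gives 35.5 kcal/mol for the 3-chlorophenyl member and 39.4 kcal/mol for the oxazol-2-yl member, a gap of 3.9 kcal/mol with the 3-chlorophenyl member as the lower.

The 3-chlorophenyl member's barrier stands at 35.1 kcal/mol and the oxazol-2-yl member's at 38.8 kcal/mol in the zero-point-corrected energy: the two lie 3.7 kcal/mol apart, and the 3-chlorophenyl member has the lower barrier.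

From electronic energy to the zero-point-corrected energy the 3-chlorophenyl member's barrier moves by -0.4 kcal/mol and the oxazol-2-yl member's by -0.6 kcal/mol: the gap (the oxazol-2-yl member's barrier less the 3-chlorophenyl member's) goes from +3.9 kcal/mol to +3.7 kcal/mol and so moves by 0.2 kcal/mol.

Over 98 counted pairs, made of 80 reactions of this class, barriers move by 1.0 kcal/mol in the median, gaps by 0.1 kcal/mol, each taken without its sign; in eight of ten pairs the gap moves by 0.2 kcal/mol at most; the order that is called in electronic energy, in 60 pairs, stands in the zero-point-corrected energy in 59, is turned round in none and is too close to call in 1; this pair is one of those counted.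

As for a further pair of this class, take the gap in electronic energy as the estimate of the gap in the zero-point-corrected energy, usually to within 0.2 kcal/mol; a single barrier is another matter: its median move, 1.0 kcal/mol, is at least twice the gap's, 0.1 kcal/mol; what is counted is how the change of the kind of energy carries through a pair, not the error of the harmonic treatment.

Worked on this pair: a move of 0.2 kcal/mol, within the 0.2 kcal/mol that eight of ten keep; the 3-chlorophenyl member has the lower barrier in electronic energy and in the zero-point-corrected energy alike: the order holds.

How often such an estimate holds was counted on some computed cases of the class; for further cases it may hold less often.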